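What could the forecaster see? Only the drawn structures, the list of bonds that change, and the question. No energy, no geometry. I start from the same place.

The reactant is `[H]/[N:8]=[C:6](\N)C(N)[CH:2]([CH:4]=C)[NH2:3]`. The product is `[H]/[N:3]=[CH:2]/C(N)[C:6](N)([NH2:8])[CH:4]=C`. I read off the changes. C6-C4 forms. N8-H3 forms. C2-C4 breaks. N3-H3 breaks. The vinyl carbon C4 leaves C2 and ends on C6. The hydrogen H3 leaves N3 and ends on N8. The reacting atoms H3, N3, C2, C4, C6 and N8 close a ring of six atoms.

Now the forecast. The forecaster reasoned that six electrons move around this ring in a single event. It reasoned that a migrating carbon should overlap poorly with both carbon ends, so the barrier should stand above that of a plain hydrogen shift. The forecaster thought that the carbon between C2 and C6 would pinch the ring. In the forecaster's view the substituents could ease the cost somewhat. It reasoned that C6 could accept the incoming vinyl group, and that the vinyl pi system might spread out the loosening bond at C2. The forecaster argued that the product gives up a conjugated amidine for an isolated imine and a carbon with two amino groups. The forecaster concluded that the step should cost some energy, and that the transition state would still be central. The forecaster expected the new carbon-carbon contact and the old nitrogen-hydrogen bond to be stretched accordingly.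

On to the calculation, geometry first. At the saddle point the calculation gives 2.41 Å for C6-C4 and 1.06 Å for N8-H3 and 2.22 Å for C2-C4 and 1.74 Å for N3-H3 at the transition state. For reference, the hydrogen starts from an N3-H3 distance of 1.03 Å at the reactant end of the path. The carbon ends at a C6-C4 distance of 1.53 Å at the product end of the path.

How far has each bond gone? A word on the terms: the bond orders are of Wiberg's kind, in the IAO basis and the charges are IAO charges, at B3LYP-D3(BJ)/def2-SVP. On the hydrogen side, N3-H3 has made 84% of its change in bond order at the transition state, and N8-H3 has made 81% of its change in bond order. On the carbon side, C2-C4 has made 66% of its change in bond order, and C6-C4 has made 21% of its change in bond order. Over the set, the four forming and breaking bonds have made 63% of their change in bond order on average. C4 sits between its two partners, and the calculation gives C4 with a charge of -0.14 e at the reactant end of the path and then C4 with a charge of -0.38 e at the transition state.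

As for the sequence, along the path C6-C4 lags behind N3-H3. Also, along the path C6-C4 lags behind C2-C4. Still, along the path the bonds change in one stage.

Now I need energies. The convention: energies are given in electronic energy at ωB97M-V/def2-TZVP//B3LYP-D3(BJ)/def2-SVP in the gas phase, unless something else is named, and a barrier is counted from the minimum at the reactant end of the path. The calculation gives a barrier of 70.3 kcal/mol in electronic energy above the minimum at the reactant end of the path at ωB97M-V/def2-TZVP//B3LYP-D3(BJ)/def2-SVP in the gas phase. Across the step it gives a reaction energy of 14.5 kcal/mol in electronic energy between the minima at the two ends of the path at ωB97M-V/def2-TZVP//B3LYP-D3(BJ)/def2-SVP in the gas phase.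

Item by item, then. On the barrier: the blind forecast of 49.0 kcal/mol for the barrier in electronic energy above the minimum at the reactant end of the path at ωB97M-V/def2-TZVP//B3LYP-D3(BJ)/def2-SVP in the gas phase came out 21.3 kcal/mol too low. On the carbon-carbon contact: the blind forecast of 2.15 Å for C6-C4 at the transition state came out 0.26 Å too short. On the nitrogen-hydrogen bond: the forecast of 1.30 Å for N3-H3 came out 0.44 Å too short. On the position of the saddle point: the blind forecast that the transition state would be central does not hold: the transition state is late.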